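The forecaster could see the two drawn structures, the list of bonds that change, the level and the medium. It could see no energy, no distance and no bond order. What stood before it was `C[C@@H:1](CC=O)[C:6]#[N:7]>>C[C@@H:1](CC=O)[N+:7]#[C-:6]`. The reactant `C[C@H:1]([C:6]#[N:7])CC=O` carries a cyano group on C1, a carbon that also bears a methyl group, a hydrogen and a two-carbon chain that ends in an aldehyde. In the product `[C-:6]#[N+:7][C@@H:1](C)CC=O` the same carbon is attached to N7, and C6 has become the terminal atom with a formal negative charge next to a formally positive nitrogen. C1-C6 breaks and C1-N7 forms. The three reacting atoms, C1, C6 and N7, make up a ring of three at the saddle point.

The forecaster pictured C1 bridging both ends of the triple bond while the cyano group swings round. It reasoned that the triple bond would change hardly at all along the way, so that neither partial bond should be strong at the saddle point. On that ground the rearrangement was expected to be intrinsically costly. The forecaster argued that the bridging carbon would carry some positive character and that alkyl substitution on a secondary centre should stabilize it. The aldehyde was thought to pull only mildly against this from its distance along the chain. The forecaster expected the barrier to lie in the range that it thought typical for alkyl migrations of this kind, somewhat reduced by the secondary centre. On geometry, the forecaster expected both partial bonds to be long and C1 to stand roughly equidistant from C6 and N7, with the forming contact guessed a little below the breaking one. The forecaster thought that the energy of the product would push the saddle point slightly toward the product side, but it concluded that the bridged arrangement would keep the position central.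

The geometry comes before the energy. In the calculation the reactant minimum has a C1-C6 distance of 1.47 Å at the reactant end of the path, and the product minimum has a C1-N7 distance of 1.43 Å at the product end of the path. Between them, the path runs in one stage. The saddle point on it shows lengths of 1.86 Å for C1-N7 and 1.86 Å for C1-C6 at the transition state.

How much bonding is left in these two contacts is a matter of bond orders, for which a convention is needed: the bond orders are of Wiberg's kind, in the IAO basis and the charges are IAO charges, at B3LYP-D3(BJ)/def2-SVP. The calculation gives a bond order of 0.45 for C1-N7 at the transition state and a bond order of 0.47 for C1-C6. Expressed as progress, on average the two forming and breaking bonds stand at 50% of their change in bond order. The forecaster's argument also turned on the charge of the migrating carbon. The calculation finds C1 with a charge of -0.12 e at the reactant end of the path and C1 with a charge of 0.04 e at the transition state. For the cyano carbon it finds C6 with a charge of 0.12 e at the reactant end of the path and C6 with a charge of -0.10 e at the transition state.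

For the energies a convention is fixed as well: the level is ωB97M-V/def2-TZVP//B3LYP-D3(BJ)/def2-SVP in the gas phase and the energies are given in electronic energy, unless something else is named; a barrier is counted from the minimum at the reactant end of the path. The calculation gives a barrier of 57.0 kcal/mol in electronic energy above the minimum at the reactant end of the path at ωB97M-V/def2-TZVP//B3LYP-D3(BJ)/def2-SVP in the gas phase. For the step as a whole it gives a reaction energy of 19.1 kcal/mol in electronic energy between the minima at the two ends of the path at ωB97M-V/def2-TZVP//B3LYP-D3(BJ)/def2-SVP in the gas phase.

The verdicts can now be taken item by item. On the forming contact, the blind forecast of 1.95 Å for C1-N7 at the transition state came out 0.09 Å too long, which counts as a hit. On the breaking contact, the forecast of 2.00 Å for C1-C6 came out 0.14 Å too long, which counts as a hit. On where the saddle point lies along the path, the blind forecast that the transition state would be central holds: this is a central transition state. On the height of the climb, the blind forecast of 47.0 kcal/mol for the barrier in electronic energy above the minimum at the reactant end of the path at ωB97M-V/def2-TZVP//B3LYP-D3(BJ)/def2-SVP in the gas phase came out 10.0 kcal/mol too low.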